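Which bonds change in the step `COC(=O)[c:5]1[n:9][n:1][cH:11][n:2][n:4]1.COB(OC)[C:6]#[CH:7]>>COB(OC)[C:6]1=[CH:7][C@@H:11]2[N:1]=[N:9][C@@:5]1(C(=O)OC)[N:4]=[N:2]2`, and what barrier does it carry?

The bonds to be made are C5-C6 and C11-C7. As drawn, from left to right, this step is a Diels-Alder reaction of an azine with an alkyne.

The azine is `COC(=O)[c:5]1[n:9][n:1][cH:11][n:2][n:4]1`, a six-membered ring of four nitrogen atoms and two carbon atoms. Its nitrogens stand in two adjacent pairs, N9 beside N1 and N2 beside N4, and these pairs separate C5 from C11, which lie opposite each other across the ring. C5 bears the methyl ester group, attached through its carbonyl carbon, and C11 bears a hydrogen. The alkyne is `[CH:7]#[C:6]B(OC)OC`: C6 bears a boron atom carrying two methoxy groups, and C7 bears a hydrogen. As drawn, the ester-bearing C5 bonds to the boron-bearing C6, and the hydrogen-bearing C11 bonds to C7.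

No sigma bond breaks in the drawing. Instead, C5-N9, C5-N4, N1-C11 and N2-C11 drop to single bonds, and N9-N1 and N4-N2 rise to double bonds. C6-C7 drops from a triple to a double bond.

The product is the bicycle `COB(OC)[C:6]1=[CH:7][C@H:11]2[N:2]=[N:4][C@:5]1(C(=O)OC)[N:9]=[N:1]2`, in which C5 and C11 are bridgeheads joined by three two-atom bridges: C6-C7, N9-N1 and N2-N4. C5 now bears the ester group, C6, N9 and N4; C11 bears its hydrogen, C7, N1 and N2.

Gas phase, electronic energies, barriers from the separated molecules; the geometries come from B3LYP-D3(BJ)/def2-SVP. This step's barrier is 5.4 kcal/mol at B3LYP-D3(BJ)/def2-SVP and 9.9 kcal/mol at B3LYP-D3(BJ)/def2-TZVP: it moves by +4.5 kcal/mol. Computed alike, 182 steps of its class show a median move of +3.0 kcal/mol; eight of ten moves range from +2.5 kcal/mol to +4.0 kcal/mol: this step lies over the upper end of that span. Take the barrier at B3LYP-D3(BJ)/def2-SVP of a next step computed alike and add the median of its class; the barrier at B3LYP-D3(BJ)/def2-TZVP should lie within 1.0 kcal/mol of that: eight of ten or more of the counted steps lay inside. The bare distance between this step's two barriers is 4.5 kcal/mol; adding the median gives 8.4 kcal/mol and leaves 1.5 kcal/mol: outside the allowance. This step belongs to the 182 steps counted.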